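What did the forecaster have to go on? Only the drawn structures, the list of bonds that change, and the question. No length, no bond order and no energy of the calculation was at hand.

The structures are these. One reactant is `C/[CH:5]=[CH:2]\N`, with an amino group on C2 and a methyl group on C5. The other is `C#[C:9][C:4](C)=O`, in which the carbonyl carbon C4 is bonded to the alkyne carbon C9. The product is a single molecule, `C#[C:9][C@@H:2](N)[C@@H:5](C)[C:4](C)=O`. Set side by side, the drawings say what must change: C4-C5 forms, C9-C2 forms, C4-C9 breaks, and C2-C5 drops to a single bond. The four reacting atoms make a ring of four at the transition state.

How would one reason from that to numbers? The forecaster reasoned that an exchange of a sigma bond against a pi bond among four centres has no favourable orbital match, so it expected a costly step. It thought that polarity should ease the cost. In the forecaster's view the amino group makes C5 nucleophilic, and C4 was thought to be an electrophilic carbon. The forecaster pictured a saddle point where the alkynyl group shifts from C4 toward C2. There it expected C4-C5 to be close to a complete single bond, only slightly long. It expected C4-C9 to be clearly stretched but not gone. The forecaster argued that charge separation would find no stabilisation without a surrounding medium, so the barrier should stay high. With one forming bond pictured as made, the breaking bond as partly broken and the other forming bond as long, the forecaster judged that the transition state would be central.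

What has to be known before any number can be weighed? Where the numbers come from.

The RGD1 data set gives the saddle point and the energies: electronic energies at B3LYP-D3/TZVP in the gas phase, each side as the set optimised it, each molecule on its own. Ours, on the set's geometries, are the bond orders (Wiberg, IAO basis) and the IAO charges, at B3LYP-D3(BJ)/def2-SVP. The set assigned the saddle point to this reaction with a trained classifier, and it reports no path followed from it at a DFT level.

Which distance comes up for checking at the start? The new bond at the carbonyl carbon. The optimised saddle point has C4-C5 at 1.60 Å at the transition state. The forecast of 1.60 Å for C4-C5 was exactly right, which counts as a hit.

How stretched is the bond that breaks? In the same structure one finds C4-C9 at 1.83 Å. On that distance, the forecast of 2.00 Å for C4-C9 was 0.17 Å too long.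

And the other new bond? The geometry shows C9-C2 at 2.28 Å, with a bond order of 0.20 for C9-C2.

Lengths alone do not say how much of each change is done, and the bond orders speak to that. C4-C5 has made 87% of its change in bond order, and C4-C9 has made 45% of its change in bond order. C9-C2 has made 20% of its change in bond order. The former double bond of the amine partner carries a bond order of 1.06 for C2-C5. What does this give for the three forming and breaking bonds as a group? On average the three forming and breaking bonds stand at 51% of their change in bond order. As to the look of the saddle point, the blind forecast that the transition state would be central holds: the saddle point is central.

Only the energies remain. What separates the two sides? The calculation finds a -19.6 kcal/mol reaction energy. How high is the way back? The reverse reaction faces a reverse barrier of 63.4 kcal/mol above the product. And the forward climb? It comes out as a barrier of 43.8 kcal/mol above the separate reactants. The blind forecast of 50.0 kcal/mol for the barrier was 6.2 kcal/mol too high.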